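Could you walk me through what happens in `C[N:6]1[C:9](=O)[CH2:4][C@:1]1(C)c1cc(F)cc(F)c1>>C[N:6]=[C:9]=O.C[C:1](c1cc(F)cc(F)c1)=[CH2:4]`, and what it costs?

Start with the bonds. Two bonds have to break, C4-C9 and C1-N6. The remaining links between these atoms are then left to change: C4-C1 rises to a double bond, and N6-C9 rises to a double bond. The step drawn here, read from left to right, is a [2+2] cycloreversion of a beta-lactam to an alkene and an isocyanate.

Now look at what sits around those atoms. The drawn reactant holds a four-membered ring. C1 carries a methyl group and a phenyl ring with two fluorine atoms, and C4 is a plain methylene. N6 bears a methyl group, and C9 is the carbonyl carbon. That leaves some open questions. Do the two breaking bonds stretch evenly, or does one run ahead of the other? Where does the electron density of the breaking bonds go? And how high is the climb?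

Take the lengths first. The reactant has C4-C9 at 1.54 Å at the reactant end of the path and C1-N6 at 1.48 Å. The optimised saddle point has 1.66 Å for C4-C9 and 2.56 Å for C1-N6 at the transition state.

Lengths alone make a rough measure, and bond orders help here. For those, the charges are IAO charges and the bond orders are of Wiberg's kind, in the IAO basis. The bond order of C1-N6 at the transition state, 0.15, is smaller than that of C4-C9, 0.71. C4-C9 stands at 24% of its change in bond order at the transition state, and C1-N6 stands at 84% of its change in bond order. At the transition state, C1-N6 is further along than C4-C9. On the side of the new double bonds, the calculation shows C4-C1 with a bond order of 1.19 at the transition state and N6-C9 with a bond order of 1.47.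

Do both breaking bonds take part in the motion across the saddle point? The calculation has a single imaginary frequency of 136i cm-1, and of the stretching of the two breaking bonds in the imaginary mode, C4-C9 makes up 48%.

Where does this point lie between the two ends of the step? The saddle point is central, and the two breaking bonds have made 54% of their change in bond order on average at the transition state.

Which end of C1-N6 takes up the electrons as that bond goes? Computed charges put -0.20 e on N6 at the reactant end of the path and -0.42 e on N6 at the transition state. They also put 0.14 e on C1 at the reactant end of the path and 0.19 e on C1 at the transition state.

That brings us to the energies. The level is B3LYP-D3(BJ)/def2-SVP in the gas phase, the energies are given in electronic energy and a barrier is counted from the reactant at its lowest located minimum, unless something else is named. On the geometries optimised at B3LYP-D3(BJ)/def2-SVP, the saddle point's and those of the minima on both sides, the barrier in electronic energy above the reactant at its lowest located minimum in the gas phase comes to 47.2 kcal/mol at B3LYP-D3(BJ)/def2-SVP, 44.6 kcal/mol at B3LYP-D3(BJ)/6-31G(d), 49.4 kcal/mol at PBE0-D3(BJ)/def2-TZVP and 53.0 kcal/mol at ωB97M-V/def2-TZVP.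

Does a polar medium move the barrier? At B3LYP-D3(BJ)/def2-SVP, in electronic energy, the SMD (solvation model based on density) continuum model of acetonitrile in place of the gas phase lowers the barrier, counted from the reactant at its lowest located minimum, by 1.7 kcal/mol.

And where does the step end? The path closes with a 17.9 kcal/mol reaction energy between the separate, relaxed molecules of the two sides, in electronic energy at B3LYP-D3(BJ)/def2-SVP in the gas phase.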